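Can you take me through this step from its structures, and tell me what margin to keep on a further step of its class?

Look at `C1CC1[N+:2](=[CH2:6])[O-:9].CC/[CH:7]=[N:8]/C>>CC[C@@H:7]1[CH2:6][N:2](C2CC2)[O:9][N:8]1C`: a cyclopropyl group sits on N2, C6 is a methylene end, an ethyl group and one hydrogen sit on C7, and a methyl group sits on N8.

As drawn, from left to right, this step is a 1,3-dipolar cycloaddition of a nitrone to an imine.

This way round is one of two ways in which these two partners could add; calculation alone does not settle which way such partners take in an experiment.

The left side holds two molecules, each neutral overall. The nitrone carries a formal positive charge on N2 and a formal negative charge on O9, and its double bond joins N2 to C6. The imine has its double bond between C7 and N8. The right side holds one molecule, a five-membered ring with no formal charges. Two bonds are new on that side: C6-C7 forms between the methylene end and the imine carbon, and O9-N8 forms between the nitrone oxygen and the imine nitrogen. No bond breaks. C6-N2 drops to a single bond, and C7-N8 drops to a single bond. C7 now bears four different neighbours, and the product is drawn with one definite configuration at this stereocentre.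

Reaction energies are differences between the separate, relaxed molecules of the two sides; electronic energies in the gas phase are used throughout; one set of geometries, optimised at B3LYP-D3(BJ)/def2-SVP, serves both levels.

From B3LYP-D3(BJ)/def2-SVP to B3LYP-D3(BJ)/def2-TZVP this step's reaction energy goes from 2.9 kcal/mol to 8.5 kcal/mol; the shift is +5.6 kcal/mol.

Over 73 counted steps of this class, shifts run from +6.9 kcal/mol to +9.6 kcal/mol in eight cases of ten, with a median of +7.7 kcal/mol; this step, not one of those counted, lies under that span.

For a further step in this class, the estimate of the reaction energy at B3LYP-D3(BJ)/def2-TZVP is the value at B3LYP-D3(BJ)/def2-SVP plus 7.7 kcal/mol, give or take 1.9 kcal/mol, as far as that span reaches from the median; that margin is on the change of level alone.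

This step by the rule: 2.9 kcal/mol plus 7.7 kcal/mol comes to 10.6 kcal/mol; the value computed at B3LYP-D3(BJ)/def2-TZVP is 8.5 kcal/mol, a gap of 2.1 kcal/mol, outside the margin; taken over unchanged, the value at B3LYP-D3(BJ)/def2-SVP would lie 5.6 kcal/mol from the one at B3LYP-D3(BJ)/def2-TZVP.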